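In `c1ccc(O[C:2]([CH:1]=[C:4]=[O:8])=[O:6])cc1` a phenoxy group sits on C2, and the same carbon carries the acyl oxygen O6 through a double bond. C2 is joined to C1, a carbon with one hydrogen, and C1 is doubly bonded to the ketene carbon C4, which is doubly bonded in turn to O8. The atoms O6, C2, C1 and C4 make an open chain, and its two ends, O6 and C4, are the atoms that take up new bonds. In `C[C:9]#[CH:5]` the triple bond joins C9, which bears the methyl group, to C5, which bears a hydrogen. Each carbon of the triple bond must find one end of the chain, and that can happen in two ways.

One way brings the methyl-bearing carbon to the acyl oxygen: `c1ccc(O[C:2]([CH:1]=[C:4]=[O:8])=[O:6])cc1.C[C:9]#[CH:5]>>C[c:9]1[o:6][c:2](Oc2ccccc2)[cH:1][c:4](=[O:8])[cH:5]1`. Here O6-C9 and C4-C5 form. The other way brings it to the ketene carbon: `c1ccc(O[C:2]([CH:1]=[C:4]=[O:8])=[O:6])cc1.C[C:9]#[CH:5]>>C[c:9]1[c:4](=[O:8])[cH:1][c:2](Oc2ccccc2)[o:6][cH:5]1`. Here O6-C5 and C4-C9 form. The products are `Cc1cc(=O)cc(Oc2ccccc2)o1` and `Cc1coc(Oc2ccccc2)cc1=O`, each with a six-membered ring. The methyl group stands beside the ring oxygen in the former and beside the carbonyl carbon in the latter.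

From the structures the forecaster reasoned that C4 would be the strongly electrophilic end of the chain and O6 the nucleophilic end. The terminal carbon C5 should be the nucleophilic site of the triple bond. The forecaster thought that C9 would best accommodate developing positive charge because its methyl group should stabilise that charge. The forecaster argued that pairing C4 with C5 and O6 with C9 would respect the natural polarity of both partners. It reasoned that the opposite pairing would go against that polarity. The forecaster expected that the substituted carbon at acyl oxygen path would have the lower barrier. The forecaster judged that the gap would stay narrow because methyl should be a weak donor.

For the energies, barriers are counted from the separated molecules; unless something else is named they are given in electronic energy, in the gas phase, at ωB97M-V/def2-TZVP//B3LYP-D3(BJ)/def2-SVP. As to the two barriers, the blind forecast that the substituted carbon at acyl oxygen path would have the lower barrier holds: the barrier in electronic energy above the separated molecules at ωB97M-V/def2-TZVP//B3LYP-D3(BJ)/def2-SVP in the gas phase on the substituted carbon at acyl oxygen path, 21.3 kcal/mol, is lower than that on the substituted carbon at ketene carbon path, 26.6 kcal/mol. The blind forecast of 3.0 kcal/mol for the gap by which the substituted carbon at acyl oxygen path would lie below the other, both barriers taken in electronic energy above the separated molecules at ωB97M-V/def2-TZVP//B3LYP-D3(BJ)/def2-SVP in the gas phase, came out 2.3 kcal/mol too small.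

Set side by side in the calculation, the barrier in electronic energy above the separated molecules at ωB97M-V/def2-TZVP//B3LYP-D3(BJ)/def2-SVP in the gas phase of the substituted carbon at acyl oxygen path lies 5.3 kcal/mol below that of the substituted carbon at ketene carbon path. The substituted carbon at acyl oxygen path is favoured over the substituted carbon at ketene carbon path, of the paths computed.

Next come the transition states themselves. Bond orders are Wiberg bond orders in the IAO basis and charges are IAO charges, at B3LYP-D3(BJ)/def2-SVP. On position along the path, the transition state is early in both paths. For overall progress and for the ketene carbon, the two paths are about the same in the mean share of their change in bond order that the two forming bonds have made and the charge on C4, all at the transition state.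

What differs between the paths is the balance between the two forming bonds. The synchronicity at the transition state of the substituted carbon at acyl oxygen path, 0.37, is smaller than that at the transition state of the substituted carbon at ketene carbon path, 0.67. Of the two forming bonds on the substituted carbon at acyl oxygen path, at the transition state of the substituted carbon at acyl oxygen path, C4-C5 is further along than O6-C9.

The charges on the reacting atoms give a second contrast. At the acyl oxygen, the charge on O6 at the transition state of the substituted carbon at ketene carbon path, -0.46 e, is more positive than that at the transition state of the substituted carbon at acyl oxygen path, -0.49 e. The two carbons from the triple bond carry 0.17 e on C9 at the transition state of the substituted carbon at acyl oxygen path and -0.25 e on C5. On the other path the same two carbons carry -0.05 e on C5 at the transition state of the substituted carbon at ketene carbon path and -0.08 e on C9.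

Beyond the saddle points stand the two products. The reaction energy in electronic energy between the separate, relaxed molecules of the two sides at ωB97M-V/def2-TZVP//B3LYP-D3(BJ)/def2-SVP in the gas phase on the substituted carbon at ketene carbon path, -44.3 kcal/mol, is higher than that on the substituted carbon at acyl oxygen path, -46.2 kcal/mol.

The two barriers can also be read at the level of the geometries: the barrier in electronic energy above the separated molecules at B3LYP-D3(BJ)/def2-SVP in the gas phase on the substituted carbon at ketene carbon path, 18.5 kcal/mol, is higher than that on the substituted carbon at acyl oxygen path, 13.8 kcal/mol.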